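Bonds to make and bonds to take down in order, by atom label: the step is `C/[CH:3]=[CH:9]/N.N[CH:7]=[O:4]>>C[CH:3]1[CH:7](N)[O:4][CH:9]1N`, with C3, C9, C7 and O4 as the atoms in play. In this step a carbon-carbon bond forms, a carbon-oxygen bond forms, a carbon-carbon double bond becomes a single bond and a carbon-oxygen double bond becomes a single bond; the steps of its class, steps that start from two molecules, taken from a public data set and computed anew, all share this pattern of bonds between the same elements. Of a structure only the changing bonds, and which of them have an atom in common, decide on membership; 10 non-hydrogen atoms is the largest member's size.

One molecule, `C/[CH:3]=[CH:9]/N`, is an enamine, drawn as the trans form. C3 and C9 carry its double bond; C3 bears a methyl group and one hydrogen, C9 an amino group and one hydrogen, and the methyl and amino groups stand trans across C9-C3. The partner, `N[CH:7]=[O:4]`, is formamide: C7 is double-bonded to O4 and bears an amino group and one hydrogen. C3-C7 forms between the alkene carbon with the methyl group and the carbonyl carbon. C9-O4 forms between the alkene carbon with the amino group and the carbonyl oxygen. C9-C3 drops to a single bond, and C7-O4 drops to a single bond. At the saddle point the reacting atoms form a ring of four atoms. The product, `C[CH:3]1[CH:7](N)[O:4][CH:9]1N`, is an oxetane, a four-membered ring of three carbons and one oxygen. O4 now links two ring carbons, C7 and C9, and each of these bears an amino group, while C3 bears the methyl group.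

Counted from the separated molecules: electronic energies, gas phase, geometries from B3LYP-D3(BJ)/def2-SVP throughout. At B3LYP-D3(BJ)/def2-SVP this step's barrier is 40.6 kcal/mol, at ωB97M-V/def2-TZVP 40.4 kcal/mol: a move by -0.2 kcal/mol. Of its class 193 steps are computed alike: for them that move has a median of +1.0 kcal/mol, and eight of ten lie between -0.5 kcal/mol and +3.1 kcal/mol: this step lies inside that span. A median move of +1.0 kcal/mol is less than the scatter around it: the allowance counts for more than the median; what carries over to a next step computed alike is the barrier at B3LYP-D3(BJ)/def2-SVP plus the class's median, with an allowance of 2.1 kcal/mol, as an estimate of the barrier at ωB97M-V/def2-TZVP: of the steps counted, eight of ten or more bear that out. If nothing is added, this step's barrier at B3LYP-D3(BJ)/def2-SVP is 0.2 kcal/mol off the one at ωB97M-V/def2-TZVP; once the median is added the distance is 1.2 kcal/mol (the sum: 41.6 kcal/mol): within the allowance; on this step the median added makes the miss larger, not smaller. This step belongs to the 193 steps counted.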